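`C[C:8](C)([C:7]#[CH:6])[O:9][S@:2](=O)C1CC1`

The ring to watch at the transition state has five atoms: C6, C7, C8, O9 and S2. The step is drawn as `C[C:8](C)([C:7]#[CH:6])[O:9][S@:2](=O)C1CC1>>C[C:8](C)=[C:7]=[CH:6][S@@:2](=O)(C1CC1)=[O:9]`. On the left, C8 carries two methyl groups, the alkyne and O9, and O9 links it to S2, which also holds a doubly bonded oxygen and a three-membered carbon ring. On the right, S2 is bonded to C6, O9 is a second doubly bonded oxygen on sulfur, and C6, C7 and C8 make up an allene. Reading the two sides against each other, C6-S2 forms and C8-O9 breaks. C7-C8 rises to a double bond, O9-S2 rises to a double bond, and C6-C7 goes from triple to double as drawn. The step drawn here, read from left to right, is a [2,3] rearrangement of a propargyl sulfinate to an allenyl sulfone.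

The saddle point and the minima on both sides were optimised at B3LYP-D3(BJ)/def2-SVP. Every other level below is a single point on those geometries. How high is the barrier for this step, and how far does that number differ from level to level? Does the reaction energy keep its sign from level to level? I want those answers before I quote a barrier from a paper.

Energies are given in electronic energy at B3LYP-D3(BJ)/def2-SVP in the gas phase, unless something else is named, and a barrier is counted from the reactant at its lowest located minimum. The geometry's own level shows a barrier above the reactant at its lowest located minimum, in electronic energy at B3LYP-D3(BJ)/def2-SVP in the gas phase that comes to 31.4 kcal/mol. The next method on my list comes with two basis sets, and the calculation puts a barrier above the reactant at its lowest located minimum, in electronic energy at M06-2X/6-311+G(d,p)//B3LYP-D3(BJ)/def2-SVP in the gas phase that comes to 37.2 kcal/mol on the step. Its second basis set brings a barrier above the reactant at its lowest located minimum, in electronic energy at M06-2X/def2-TZVP//B3LYP-D3(BJ)/def2-SVP in the gas phase that comes to 33.4 kcal/mol. Switching to another method, the step carries a barrier above the reactant at its lowest located minimum, in electronic energy at PBE0-D3(BJ)/def2-TZVP//B3LYP-D3(BJ)/def2-SVP in the gas phase that comes to 25.2 kcal/mol. Next stands a barrier above the reactant at its lowest located minimum, in electronic energy at ωB97M-V/def2-TZVP//B3LYP-D3(BJ)/def2-SVP in the gas phase that comes to 31.5 kcal/mol. The list closes with a barrier above the reactant at its lowest located minimum, in electronic energy at ωB97X-D/def2-TZVP//B3LYP-D3(BJ)/def2-SVP in the gas phase that comes to 30.2 kcal/mol.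

Now the reaction energies, in the same order of levels. The starting entry is a -1.2 kcal/mol reaction energy between the reactant and the product, each at its lowest located minimum, in electronic energy at B3LYP-D3(BJ)/def2-SVP in the gas phase. Then comes a 0.8 kcal/mol reaction energy between the reactant and the product, each at its lowest located minimum, in electronic energy at M06-2X/6-311+G(d,p)//B3LYP-D3(BJ)/def2-SVP in the gas phase. Its partner entry is a -11.4 kcal/mol reaction energy between the reactant and the product, each at its lowest located minimum, in electronic energy at M06-2X/def2-TZVP//B3LYP-D3(BJ)/def2-SVP in the gas phase. The calculation continues with a -20.8 kcal/mol reaction energy between the reactant and the product, each at its lowest located minimum, in electronic energy at PBE0-D3(BJ)/def2-TZVP//B3LYP-D3(BJ)/def2-SVP in the gas phase. Next stands a -13.5 kcal/mol reaction energy between the reactant and the product, each at its lowest located minimum, in electronic energy at ωB97M-V/def2-TZVP//B3LYP-D3(BJ)/def2-SVP in the gas phase. The final entry is a -18.2 kcal/mol reaction energy between the reactant and the product, each at its lowest located minimum, in electronic energy at ωB97X-D/def2-TZVP//B3LYP-D3(BJ)/def2-SVP in the gas phase.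

Now each barrier goes beside the one from the geometry's own level, in that same order. For the first of the two basis sets, in electronic energy in the gas phase, the change from B3LYP-D3(BJ)/def2-SVP to M06-2X/6-311+G(d,p)//B3LYP-D3(BJ)/def2-SVP raises the barrier, counted from the reactant at its lowest located minimum, by 5.8 kcal/mol. For the second, in electronic energy in the gas phase, the change from B3LYP-D3(BJ)/def2-SVP to M06-2X/def2-TZVP//B3LYP-D3(BJ)/def2-SVP raises the barrier, counted from the reactant at its lowest located minimum, by 2.0 kcal/mol. With the next method, in electronic energy in the gas phase, the change from B3LYP-D3(BJ)/def2-SVP to PBE0-D3(BJ)/def2-TZVP//B3LYP-D3(BJ)/def2-SVP lowers the barrier, counted from the reactant at its lowest located minimum, by 6.2 kcal/mol. Of the two levels left, in electronic energy in the gas phase, the change from B3LYP-D3(BJ)/def2-SVP to ωB97M-V/def2-TZVP//B3LYP-D3(BJ)/def2-SVP moves the barrier, counted from the reactant at its lowest located minimum, by 0.1 kcal/mol, which counts as about the same. Finally, in electronic energy in the gas phase, the change from B3LYP-D3(BJ)/def2-SVP to ωB97X-D/def2-TZVP//B3LYP-D3(BJ)/def2-SVP lowers the barrier, counted from the reactant at its lowest located minimum, by 1.2 kcal/mol.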